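Note to self, start from the drawing, `C[SiH:4](C)[O:7]/[C:8](C(F)(F)F)=[CH:9]\[C:3](C(F)F)=[O:2]>>C[SiH:4](C)[O:2]/[C:3](C(F)F)=[CH:9]\[C:8](C(F)(F)F)=[O:7]`: Si4 carries two methyl groups and one hydrogen and sits on O7, C8 next to O7 carries a trifluoromethyl group, and C3 next to O2 carries a difluoromethyl group. As drawn, from left to right, this step is a 1,5-shift of a silyl group between the two oxygens of a silyl enol ether of a 1,3-dicarbonyl compound. In the reactant, O7 links Si4 to C8, C8 is double-bonded to C9, and C9 carries a single hydrogen and is singly bonded to C3. C3 is a ketone carbon with O2 as its carbonyl oxygen. The carbon-carbon double bond is drawn with O7 and C3 cis across it. At silicon, O7-Si4 breaks and O2-Si4 forms. Along the oxygen-carbon chain, C8-O7 rises to a double bond, O2-C3 drops to a single bond, C3-C9 rises to a double bond, and C9-C8 drops to a single bond. The product is the isomeric silyl enol ether, drawn with O2 and C8 cis across its double bond. Its ketone carbon is C8, with O7 as the carbonyl oxygen, and its silylated enol carbon is C3. Reactant and product are different compounds: in the reactant the silylated enol carbon has the trifluoromethyl group, and in the product it has the difluoromethyl group. Each barrier stands above the reactant at its lowest located minimum; the level is B3LYP-D3(BJ)/def2-SVP throughout, and the kind of energy is electronic; every structure stays as optimised in the gas phase; a solvent model changes the energy alone. This step's barrier stands at 10.7 kcal/mol in a conductor-like polarizable continuum model of acetonitrile and at 10.5 kcal/mol in the SMD (solvation model based on density) continuum model of acetonitrile: the change of model shifts the barrier by -0.2 kcal/mol. In the class as counted, 171 steps, the shifts centre on a median of -0.2 kcal/mol, with eight of ten inside -0.3 kcal/mol to -0.2 kcal/mol; this step, itself counted, lies at the upper edge of that span. Where a further step of this class comes in, the estimate of the barrier in the SMD model of acetonitrile is the value in the conductor-like model of acetonitrile less 0.2 kcal/mol; that estimate has a margin of 0.1 kcal/mol, the span's greatest distance from the median; the margin speaks of the shift alone and leaves open whether either model is right. Put to this step, the rule gives 10.7 kcal/mol less 0.2 kcal/mol, or 10.5 kcal/mol: to the tenth the barrier computed in the SMD model of acetonitrile; with nothing taken off the gap would be 0.2 kcal/mol.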